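`O=[C:2]1[CH:9]=[C:5](c2ccccc2)[C@H:4]1C1CC1`

Which bonds between C2, C9, C5 and C4 have to be made and broken in `O=[C:2]1[CH:9]=[C:5](c2ccccc2)[C@H:4]1C1CC1>>O=[C:2]=[CH:9]/[C:5](c1ccccc1)=[CH:4]/C1CC1`? As drawn, from left to right, this step is an electrocyclic ring opening of a cyclobutenone to a vinylketene.

What does the reactant hold at these four atoms? They make up a four-membered ring. C2 is the carbonyl carbon: it bears the oxygen and has C9 and C4 as its ring neighbours. C9 carries one hydrogen and is joined to C5 by the ring's double bond. C5 carries the phenyl group. C4 is the saturated ring atom; it carries one hydrogen and the cyclopropyl group and is drawn as a stereocentre.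

Which bond is lost? C2-C4 breaks, and that is the one bond that breaks. No bond forms between atoms that were apart in the reactant, so the count of heavy-atom connections is one short on the right of the arrow, and the four-membered ring is gone.

Which groups stay out of the change? The phenyl ring on C5 and the three-membered ring on C4 keep all their bonds as drawn, and the oxygen stays on C2.

What is new in the product? The former ring atoms now form an open chain. C2-C9 rises to a double bond, so that C2 bears two double bonds, one to oxygen and one to C9, and forms the ketene end. C5-C4 rises to a double bond, which carries the phenyl group at C5 and the hydrogen and cyclopropyl group at C4. C9-C5 drops to a single bond and links these two units. C4 is no longer a stereocentre.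

Electronic energies in the gas phase, barriers from the reactant at its lowest located minimum; both levels on geometries from B3LYP-D3(BJ)/def2-SVP. This step's barrier reads 23.7 kcal/mol at B3LYP-D3(BJ)/def2-SVP and 26.8 kcal/mol at ωB97M-V/def2-TZVP, a move by +3.1 kcal/mol. In its class, 578 steps computed alike, the same change comes to +3.4 kcal/mol in the median and to between +2.4 kcal/mol and +4.4 kcal/mol in eight of ten: this step lies inside that span. The barrier at B3LYP-D3(BJ)/def2-SVP with the class's median added came within 1.0 kcal/mol of the barrier at ωB97M-V/def2-TZVP in eight of ten or more of these steps: allow for as much on a next step of the class. On this step itself 23.7 kcal/mol with the median added gives 27.1 kcal/mol, 0.3 kcal/mol from the 26.8 kcal/mol at ωB97M-V/def2-TZVP: within that allowance.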